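`C[C:1]1(C)[CH:7]=[CH:8][CH:3]=[C:5](c2ccncc2)[S:4]1`

A: Start with the drawing. The ring has six atoms: S4, C1, C7, C8, C3 and C5. C1 is saturated and carries two methyl groups, and C5, the other neighbour of S4, carries a pyridine ring: `C[C:1]1(C)[CH:7]=[CH:8][CH:3]=[C:5](c2ccncc2)[S:4]1>>C[C:1](C)=[CH:7]/[CH:8]=[CH:3]\[C:5](c1ccncc1)=[S:4]`

B: What kind of step is that?

A: As drawn, from left to right, this step is a six-electron ring opening of a 2H-thiopyran, in which the bond from sulfur to the saturated ring carbon breaks, to an open-chain thiocarbonyl compound with a cis middle double bond.

B: And what must change in the drawn bonds?

A: S4-C1 breaks. S4-C5 rises to a double bond, C1-C7 rises to a double bond, and C8-C3 rises to a double bond. C7-C8 drops to a single bond, and C3-C5 drops to a single bond.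

B: What would one expect from these structures alone?

A: The forecaster reasoned that the two methyl groups on C1 would help both the transition state and the open product. It reasoned that the pyridine ring would conjugate with the forming thiocarbonyl and would help the same two places. The forecaster argued that sulfur would be the decisive atom. It reasoned that a carbon-sulfur pi bond would be weak beside the sigma bond, and that swapping one for the other would cost energy. The forecaster concluded that the opening would be accessible but not fast, and that the open thiocarbonyl compound would lie somewhat above the cyclic form.

B: So how high is the saddle point?

A: The setting, unless another is named: electronic energy, ωB97M-V/def2-TZVP//B3LYP-D3(BJ)/def2-SVP, the gas phase, with a barrier measured from the reactant at its lowest located minimum. The calculation places the saddle point at a barrier of 31.4 kcal/mol above the reactant at its lowest located minimum, in electronic energy at ωB97M-V/def2-TZVP//B3LYP-D3(BJ)/def2-SVP in the gas phase. The blind forecast of 27.0 kcal/mol for the barrier in electronic energy above the reactant at its lowest located minimum at ωB97M-V/def2-TZVP//B3LYP-D3(BJ)/def2-SVP in the gas phase came out 4.4 kcal/mol too low.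

B: Does the starting point of the count matter here?

A: The end of the path offers the other zero, with a barrier of 31.4 kcal/mol above the minimum at the reactant end of the path, in electronic energy at ωB97M-V/def2-TZVP//B3LYP-D3(BJ)/def2-SVP in the gas phase.

B: What do other levels give on the same geometries?

A: Level after level on the same structures (the saddle point and the minima on both sides, from B3LYP-D3(BJ)/def2-SVP), the barrier in electronic energy above the reactant at its lowest located minimum in the gas phase reads 23.8 kcal/mol at B3LYP-D3(BJ)/def2-SVP, 22.9 kcal/mol at B3LYP/6-31G(d), 23.3 kcal/mol at B3LYP-D3(BJ)/6-31G(d), 24.1 kcal/mol at B3LYP-D3(BJ)/def2-TZVP and 31.4 kcal/mol at ωB97M-V/def2-TZVP.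

B: Set those neighbours one by one against the level of the geometry.

A: Set against B3LYP-D3(BJ)/def2-SVP, B3LYP/6-31G(d)//B3LYP-D3(BJ)/def2-SVP moves the barrier, counted from the reactant at its lowest located minimum, by 0.9 kcal/mol: the two values count as about the same; both barriers are in electronic energy in the gas phase. Next, set against B3LYP-D3(BJ)/def2-SVP, B3LYP-D3(BJ)/6-31G(d)//B3LYP-D3(BJ)/def2-SVP moves the barrier, counted from the reactant at its lowest located minimum, by 0.5 kcal/mol: the two values count as about the same; both barriers are in electronic energy in the gas phase. Then, set against B3LYP-D3(BJ)/def2-SVP, B3LYP-D3(BJ)/def2-TZVP//B3LYP-D3(BJ)/def2-SVP moves the barrier, counted from the reactant at its lowest located minimum, by 0.3 kcal/mol: the two values count as about the same; both barriers are in electronic energy in the gas phase.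

B: Now the continuum models, the polar solvent to begin with.

A: Going from the gas phase to a conductor-like polarizable continuum model of acetonitrile at B3LYP-D3(BJ)/def2-SVP, in electronic energy, moves the barrier, counted from the reactant at its lowest located minimum, by 0.4 kcal/mol: the two values count as about the same. With the second model, going from the gas phase to the SMD (solvation model based on density) continuum model of acetonitrile at B3LYP-D3(BJ)/def2-SVP, in electronic energy, moves the barrier, counted from the reactant at its lowest located minimum, by 0.4 kcal/mol: the two values count as about the same.

B: And the other solvent?

A: Going from the gas phase to a conductor-like polarizable continuum model of toluene at B3LYP-D3(BJ)/def2-SVP, in electronic energy, moves the barrier, counted from the reactant at its lowest located minimum, by 0.2 kcal/mol: the two values count as about the same. With the second model again, going from the gas phase to the SMD (solvation model based on density) continuum model of toluene at B3LYP-D3(BJ)/def2-SVP, in electronic energy, moves the barrier, counted from the reactant at its lowest located minimum, by 0.3 kcal/mol: the two values count as about the same.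

B: Where does the step lead?

A: The step has a reaction energy of 17.2 kcal/mol between the minima at the two ends of the path, in electronic energy at B3LYP-D3(BJ)/def2-SVP in the gas phase. The opening comes with a reaction energy of 23.0 kcal/mol between the minima at the two ends of the path, in electronic energy at ωB97M-V/def2-TZVP//B3LYP-D3(BJ)/def2-SVP in the gas phase. The product lies at a reaction energy of 19.4 kcal/mol between the reactant and the product, each at its lowest located minimum, in electronic energy at ωB97M-V/def2-TZVP//B3LYP-D3(BJ)/def2-SVP in the gas phase. The blind forecast of 7.0 kcal/mol for the reaction energy in electronic energy between the reactant and the product, each at its lowest located minimum at ωB97M-V/def2-TZVP//B3LYP-D3(BJ)/def2-SVP in the gas phase came out 12.4 kcal/mol too low.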